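Which bonds change in the step `C#[C:7][C:6](=O)/[C:2](O)=[CH:5]/C>>C#[C:7][C@:2]1(O)[C:6](=O)[C@H:5]1C`, and what barrier does the calculation give for it? Its class: steps of two public data sets, computed anew, in which bonds between the same elements form, break and change their order in the same pattern.

Of the bonds to be made and broken, C2-C7 forms, C6-C5 forms and C6-C7 breaks, and C2-C5 drops to a single bond. The reactant is an open chain of six carbons, with no ring and no formal charge. At one end of the chain stands a terminal alkyne, and C7 is its inner carbon. C7 is joined by a single bond to C6, the carbon of a ketone. On its other side C6 is joined to C2. C2 carries a hydroxyl group and the double bond to C5, and this part of the chain is an enol. C5 carries one hydrogen and a methyl group, and that methyl carbon is the other end of the chain. The terminal carbon of the alkyne, the methyl carbon and the two oxygens stay out of the list of changing bonds. The alkyne triple bond and the carbon-oxygen double bond of the ketone are drawn on both sides of the arrow, and every hydrogen stays on its atom. Reactant and product are isomers.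

The product is a cyclopropanone, with a new three-membered ring of C2, C5 and C6. C6 is now the ketone carbon of that ring. C2 now bears the hydroxyl group and the ethynyl group, which is attached through C7 and which stood on C6 in the reactant. C5 bears its hydrogen and its methyl group, and C2 and C5 are drawn as stereocentres.

At the saddle point the reacting atoms form a ring of four atoms.

Electronic energies in the gas phase, barriers from the minimum at the reactant end of the path; both levels on geometries from B3LYP-D3(BJ)/def2-SVP. The barrier of this step: 97.6 kcal/mol at B3LYP/def2-SVP; 98.0 kcal/mol at B3LYP-D3(BJ)/def2-SVP; the move, +0.4 kcal/mol. For that change the class's median is -0.5 kcal/mol over 256 steps computed alike; eight of ten lie between -1.8 kcal/mol and +0.2 kcal/mol; this step lies over the upper end of that span. The class's median move, -0.5 kcal/mol, is small: what counts on a next step of this class computed alike is the allowance: the barrier at B3LYP/def2-SVP with the median added came within 1.3 kcal/mol of the barrier at B3LYP-D3(BJ)/def2-SVP in eight of ten or more of these steps. On this step itself 97.6 kcal/mol with the median added gives 97.1 kcal/mol, 0.9 kcal/mol from the 98.0 kcal/mol at B3LYP-D3(BJ)/def2-SVP: within that allowance; that allowance is the span's longer side: a step can lie beyond the nearer end of the span and within the allowance; without the median added the miss is 0.4 kcal/mol; this step is one of the 256 steps counted.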